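How far apart do the two joining carbons stand at the saddle point, and what does this step cost? The reaction as drawn is `N1(c2ccc(c(OC[CH:1]=[CH2:8])[c:3]2)Nc2ncc3c(n(-c4cc5CCCc5cc4)cc(c3=O)C(=O)N)n2)CCN(C)CC1>>c12c(cnc(n2)Nc2ccc(N3CCN(CC3)C)[c:3]3[CH2:8][CH:1]COc32)c(=O)c(cn1-c1ccc2c(CCC2)c1)C(N)=O`. The step is an attack of an aryl radical on an allyl group that makes a six-membered ring. What has to be known first is what changes in the drawing. On the left, C3 is the ring carbon that carries the unpaired electron. One of its neighbours bears the oxygen of the allyloxy group, and the other bears a nitrogen of the methylpiperazine ring. The allyl group holds a double bond between C1 and C8, with C8 as its methylene end. One bond forms, C8-C3, and C8-C1 becomes single. No bond is drawn as breaking. On the right, the unpaired electron stands on C1, inside the new ring.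

So two questions are open. How long is the forming bond at the saddle point, and does C8-C1 there look like the double bond of the left side or the single bond of the right? The computed structure has C8-C3 measuring 2.33 Å at the saddle point, with C8-C1 at 1.34 Å at the saddle point. What do the same bonds measure on either side of that picture? The calculation yields C8-C1 at 1.32 Å at the start of the path; on the other side stand C8-C1 measuring 1.48 Å at the path's product end and C8-C3 measuring 1.51 Å at the path's end.

Only now come the energies: how large is the barrier, and where does the step finish? For these, numbers mean gas-phase free energy (298 K, 1 atm, Grimme's treatment of low modes), counted from the minimum on the reactant side. Behind the energies and coordinates stands the neural network potential OrbMol v2. The calculation puts this step at a 10.0 kcal/mol barrier. Its balance comes out as a reaction energy of -33.3 kcal/mol, between the two end minima. The barrier rests on a single starting conformer. The potential stands in for ωB97M-V/def2-TZVPD.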